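The groups on the reacting atoms can be read straight off the drawn reaction, `C/[N+:8]([CH2-:6])=[CH:7]\C#N.CO[C:2](C)=[CH2:9]>>CO[C@:2]1(C)[C@@H:7](C#N)[N:8](C)[CH2:6][CH2:9]1`. The azomethine ylide `C/[N+:8]([CH2-:6])=[CH:7]\C#N` holds a chain of three reacting atoms. C6, at one end, is a methylene carbon with a formal negative charge, bonded to N8. N8 carries a formal positive charge and a methyl group, and a double bond joins it to C7. C7, at the other end of the chain, carries one hydrogen and the cyano group. The enol ether `CO[C:2](C)=[CH2:9]` offers two reacting atoms, joined by a double bond. C2 carries the methoxy group and a methyl group and has no hydrogen. C9 is a methylene end with two hydrogens.

The product `CO[C@:2]1(C)[C@@H:7](C#N)[N:8](C)[CH2:6][CH2:9]1` contains a five-membered ring, made of the three atoms of the chain and the two carbons of the enol ether. Going round it, the atoms are N8, C7, C2, C9 and C6. C7 is bonded to C2, so the carbon with the cyano group stands next to the carbon with the methoxy group. C6 is bonded to C9, so the two methylene carbons stand side by side. C2 keeps its methoxy and methyl groups, C7 keeps its cyano group and its hydrogen, and N8 keeps its methyl group as a neutral ring nitrogen with three single bonds. Two bonds form, C7-C2 and C6-C9, and C2-C9 drops to a single bond. Every atom of both partners reappears in the product, and no bond breaks. The formal charges on C6 and N8 are gone from the product as drawn, and C2 and C7 are stereocentres there. The step passes through a transition state of endo shape. Endo and exo go by the alkene's methyl group here, and not by its ether group.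

No structure was relaxed in a solvent: each number there rests on single points at the gas-phase geometries and is set against the gas phase; energies are electronic, at B3LYP-D3(BJ)/def2-SVP, the barrier counted from the complex of the two partners; 0.5 kcal/mol or less counts as about the same. For this step the calculation gives a barrier of 7.4 kcal/mol in the gas phase. With the conductor-like model, acetonitrile lowers the barrier by 0.3 kcal/mol; toluene lowers it by 0.2 kcal/mol: both count as about the same as in the gas phase. With SMD, acetonitrile lowers the barrier by 0.3 kcal/mol; toluene leaves it unchanged to the tenth of a kcal/mol: both count as about the same as in the gas phase. For each solvent the two continuum models, the conductor-like one and SMD, give barriers within 0.5 kcal/mol of each other. By charge is meant the IAO charge. The labelled atoms are C6, N8 and C7 of the azomethine ylide and C2 and C9 of the enol ether, and at them C7-C2 and C6-C9 form and C2-C9 drops to a single bond. At the transition state the labelled atoms bear 0.24 e less charge, signs aside, than at the reactant end of the path. In every 100 steps computed alike whose labelled atoms bear over 0.10 e less charge, signs aside, at the transition state, acetonitrile in the conductor-like model lowers the barrier in 31, raises it in 33 and leaves it about the same in 36: this step belongs to the 36 with about the same barrier; in SMD acetonitrile leaves this step's barrier about the same.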